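What sits on the reacting atoms? The reaction as drawn is `[CH:8]#[N+:9][NH-:6].CC(=O)N[C:5](C)=[CH2:3]>>CC(=O)N[C@:5]1(C)[NH:6][N:9]=[CH:8][CH2:3]1`. C5 carries a methyl group and the nitrogen of an acetamide group, and C3 beside it is a bare methylene end. C8 carries one hydrogen. N9 stands between C8 and N6 with a formal positive charge, and N6 has one hydrogen and a formal negative charge.

As drawn, from left to right, this step is a 1,3-dipolar cycloaddition of a nitrile imine to an alkene.

Which bonds must change? Two bonds form, C8-C3 and N6-C5. C8-N9 drops to a double bond, and C3-C5 drops to a single bond. The drawn product has a ring of five atoms: C3, C5, N6, N9 and C8.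

What should this cost, and what should it release? The forecaster judged that this addition would start easily from the complex of the two partners. It reasoned that the methyl and acetamide groups on C5 would add to the barrier. Loss of conjugation at the alkene should add to it as well. The forecaster reasoned that trading two pi bonds for two sigma bonds would release energy. It expected the charged three-atom unit to gain by becoming a neutral ring. Loss of conjugation should give back part of that gain.

How high is the saddle point? In all that comes next, unless something else is named, barriers are counted from the complex of the two partners and given in electronic energy, in the gas phase, at ωB97M-V/def2-TZVP//B3LYP-D3(BJ)/def2-SVP. The calculation gives a barrier that comes to 14.6 kcal/mol above the complex of the two partners, in electronic energy at ωB97M-V/def2-TZVP//B3LYP-D3(BJ)/def2-SVP in the gas phase. For the height itself, the blind forecast of 11.0 kcal/mol for the barrier in electronic energy above the complex of the two partners at ωB97M-V/def2-TZVP//B3LYP-D3(BJ)/def2-SVP in the gas phase was 3.6 kcal/mol too low.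

What happens to that number as the kind of energy changes? The next kind along has a barrier that comes to 15.1 kcal/mol above the complex of the two partners, in electronic energy with zero-point energy at ωB97M-V/def2-TZVP//B3LYP-D3(BJ)/def2-SVP in the gas phase. Enthalpy brings a barrier that comes to 14.1 kcal/mol above the complex of the two partners, in enthalpy at ωB97M-V/def2-TZVP//B3LYP-D3(BJ)/def2-SVP in the gas phase. The free energy comes with a barrier that comes to 17.0 kcal/mol above the complex of the two partners, in free energy (harmonic, 1 atm) at ωB97M-V/def2-TZVP//B3LYP-D3(BJ)/def2-SVP in the gas phase. A separate treatment of the low modes yields a barrier that comes to 16.4 kcal/mol above the complex of the two partners, in free energy (low modes after Grimme, 1 atm) at ωB97M-V/def2-TZVP//B3LYP-D3(BJ)/def2-SVP in the gas phase.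

The standard state of a free energy for a dissolved species is the reference concentration at which that species is taken to be present. On that footing the saddle point has a barrier that comes to 17.0 kcal/mol above the complex of the two partners, in free energy (harmonic, 1 M) at ωB97M-V/def2-TZVP//B3LYP-D3(BJ)/def2-SVP in the gas phase. With the low modes treated as before, the figure is a barrier that comes to 16.4 kcal/mol above the complex of the two partners, in free energy (low modes after Grimme, 1 M) at ωB97M-V/def2-TZVP//B3LYP-D3(BJ)/def2-SVP in the gas phase.

What do other levels make of the same structures? One set of structures, the saddle point and the minima on both sides as optimised at B3LYP-D3(BJ)/def2-SVP, gives a barrier in electronic energy above the complex of the two partners in the gas phase of 12.3 kcal/mol at B3LYP-D3(BJ)/def2-SVP, 16.0 kcal/mol at M06-2X/def2-TZVP, 11.5 kcal/mol at PBE0-D3(BJ)/def2-SVP, 15.4 kcal/mol at ωB97X-D/def2-TZVP and 14.6 kcal/mol at ωB97M-V/def2-TZVP. Taken one at a time, going from B3LYP-D3(BJ)/def2-SVP to M06-2X/def2-TZVP//B3LYP-D3(BJ)/def2-SVP, in electronic energy in the gas phase, raises the barrier, counted from the complex of the two partners, by 3.7 kcal/mol. In the same way, going from B3LYP-D3(BJ)/def2-SVP to ωB97X-D/def2-TZVP//B3LYP-D3(BJ)/def2-SVP, in electronic energy in the gas phase, raises the barrier, counted from the complex of the two partners, by 3.1 kcal/mol. Last of the three, going from B3LYP-D3(BJ)/def2-SVP to PBE0-D3(BJ)/def2-SVP//B3LYP-D3(BJ)/def2-SVP, in electronic energy in the gas phase, moves the barrier, counted from the complex of the two partners, by 0.8 kcal/mol: the two values count as about the same.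

Two solvents remain. For the first, going from the gas phase to a conductor-like polarizable continuum model of acetonitrile at B3LYP-D3(BJ)/def2-SVP, in electronic energy, moves the barrier, counted from the complex of the two partners, by 0.4 kcal/mol: the two values count as about the same, while going from the gas phase to the SMD (solvation model based on density) continuum model of acetonitrile at B3LYP-D3(BJ)/def2-SVP, in electronic energy, moves the barrier, counted from the complex of the two partners, by 0.1 kcal/mol: the two values count as about the same. For the second, going from the gas phase to a conductor-like polarizable continuum model of toluene at B3LYP-D3(BJ)/def2-SVP, in electronic energy, moves the barrier, counted from the complex of the two partners, by 0.2 kcal/mol: the two values count as about the same, while going from the gas phase to the SMD (solvation model based on density) continuum model of toluene at B3LYP-D3(BJ)/def2-SVP, in electronic energy, moves the barrier, counted from the complex of the two partners, by 0.2 kcal/mol: the two values count as about the same.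

Where does the step lead? The path ends with a -58.2 kcal/mol reaction energy between the minima at the two ends of the path, in electronic energy at ωB97M-V/def2-TZVP//B3LYP-D3(BJ)/def2-SVP in the gas phase. The calculation also has a -49.9 kcal/mol reaction energy between the minima at the two ends of the path, in electronic energy at B3LYP-D3(BJ)/def2-SVP in the gas phase. The blind forecast of -42.0 kcal/mol for the reaction energy in electronic energy between the minima at the two ends of the path at ωB97M-V/def2-TZVP//B3LYP-D3(BJ)/def2-SVP in the gas phase was 16.2 kcal/mol too high.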